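Notes to self, one step only, drawn as `Cl[C:8]#[CH:1].C[B:6](C)[Cl:3]>>C[B:6](C)/[CH:1]=[C:8](/Cl)[Cl:3]`. Partner A is `[CH:1]#[C:8]Cl`, which bears C1 and C8, and partner B is `C[B:6](C)[Cl:3]`, which bears Cl3 and B6. C8 carries a chlorine of its own and C1 carries a hydrogen, and these two carbons share a triple bond. B6 carries two methyl groups and Cl3. As drawn, from left to right, this step is a haloboration of an alkyne, boron and the halogen adding to one side over four centres.

Bookkeeping next. Two bonds form, C1-B6 and C8-Cl3, and B6-Cl3 breaks. C1-C8 is drawn triple on the left and double on the right. So boron ends up on the hydrogen-bearing carbon, and C8 ends up with two chlorines.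

Convention for the rest of these notes: by bond order is meant the Wiberg bond order in the IAO basis, by charge the IAO charge, at B3LYP-D3(BJ)/def2-SVP. Open questions to carry along: Which partner hands electrons to which? At the saddle point, how long are the three bonds, and which has come furthest? Does Cl3 already sit on C8 there, or is it still mostly tied to B6? How high is the climb, and where does the step end?

Electrons come up for discussion now. The frontier orbitals of the two partners pair up two ways. The HOMO of partner A at -7.5 eV at B3LYP-D3(BJ)/def2-SVP pairs with the LUMO of partner B at -0.7 eV at B3LYP-D3(BJ)/def2-SVP. The HOMO of partner B at -7.8 eV at B3LYP-D3(BJ)/def2-SVP pairs with the LUMO of partner A at 0.9 eV at B3LYP-D3(BJ)/def2-SVP. Side by side, the gap from the HOMO of partner A to the LUMO of partner B at B3LYP-D3(BJ)/def2-SVP, 6.8 eV, is smaller than the gap from the HOMO of partner B to the LUMO of partner A at B3LYP-D3(BJ)/def2-SVP, 8.8 eV. In the calculation, partner A has given up 0.30 e of charge at the transition state, and partner B has taken up 0.30 e of charge at the transition state. And the atoms at the new carbon-chlorine contact? The path shows Cl3 with a charge of -0.11 e at the reactant end of the path, then Cl3 with a charge of -0.26 e at the transition state. For the other end of that contact, it has C8 with a charge of -0.09 e at the reactant end of the path, then C8 with a charge of 0.08 e at the transition state.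

Now the geometry. The saddle point shows lengths of 1.73 Å for C1-B6 and 2.54 Å for C8-Cl3 and 1.99 Å for B6-Cl3. The breaking bond starts from B6-Cl3 measuring 1.79 Å at the reactant end of the path. The two new bonds finish with C1-B6 measuring 1.56 Å at the product end of the path and C8-Cl3 measuring 1.73 Å.

How far has each bond come? C1-B6 stands at 59% of its change in bond order at the transition state, while B6-Cl3 stands at 37% of its change in bond order. C8-Cl3 stands at 17% of its change in bond order. Ranking them, at the transition state, C1-B6 is further along than B6-Cl3, and B6-Cl3 is further along than C8-Cl3 at the transition state. For the chlorine question, the bond order of C8-Cl3 at the transition state, 0.18, is smaller than that of C1-B6, 0.62. The carbon-carbon bond of partner A shows a bond order of 2.17 for C1-C8 at the transition state. On average the three forming and breaking bonds stand at 38% of their change in bond order, and the step has a synchronicity of 0.71 at the transition state. The transition state is early.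

Energy closes the list. The level is B3LYP-D3(BJ)/def2-TZVP//B3LYP-D3(BJ)/def2-SVP in the gas phase and the energies are given in electronic energy, unless something else is named; a barrier is counted from the complex of the two partners. The climb comes out as a 20.9 kcal/mol barrier at B3LYP-D3(BJ)/def2-TZVP//B3LYP-D3(BJ)/def2-SVP in the gas phase, in electronic energy, above the complex of the two partners. The step then finishes with a reaction energy of -15.5 kcal/mol at B3LYP-D3(BJ)/def2-TZVP//B3LYP-D3(BJ)/def2-SVP in the gas phase, in electronic energy, between the minima at the two ends of the path.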